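`CC(C)[CH-:9][N+:7](C)(C)[CH2:2][CH3:6]`

Groups first: N7 carries two methyl groups, C9 and the ethyl group whose methylene end is C2, and C9 next to it bears one hydrogen and an isopropyl group. As drawn: `CC(C)[CH-:9][N+:7](C)(C)[CH2:2][CH3:6]>>[CH2:6]=[CH2:2].CC(C)[CH2:9][N:7](C)C`. As drawn, from left to right, this step is an alpha',beta elimination of a free ammonium ylide over five centres, the ylide carbon taking the beta hydrogen, giving an alkene and a tertiary amine. In the reactant `[CH3:6][CH2:2][N+:7](C)(C)[CH-:9]C(C)C`, N7 has the formal positive charge and C9 the formal negative charge, on neighbouring atoms. C6 is the methyl end of the ethyl group, and H6 is one of its three hydrogens. H6 passes from C6 to C9: H6-C6 breaks and H6-C9 forms. C2-N7 breaks as well, and C6-C2 rises to a double bond in the alkene `[CH2:6]=[CH2:2]`. The amine `CC(C)[CH2:9][N:7](C)C` has a neutral N7, and C9 there is a methylene carbon between N7 and the isopropyl group, with the former H6 as one of its two hydrogens. A solvent model enters by single points alone, on the geometries optimised in the gas phase; all barriers rest on electronic energies from B3LYP-D3(BJ)/def2-SVP; every barrier is taken from the reactant at its lowest located minimum. This step's barrier stands at 13.1 kcal/mol in a conductor-like polarizable continuum model of acetonitrile and at 14.6 kcal/mol in the SMD (solvation model based on density) continuum model of acetonitrile: a change of +1.5 kcal/mol. Looking at all 35 counted steps of this class, a median shift of +1.5 kcal/mol is found, and a span of +1.0 kcal/mol to +1.7 kcal/mol for eight of ten; this step belongs to those counted and lies within that span. If a further step of this class is in question, the estimate of the barrier in the SMD model of acetonitrile is the value in the conductor-like model of acetonitrile plus 1.5 kcal/mol; the margin on that is 0.5 kcal/mol, the farthest that the span runs from its median; that margin is on the change of model alone. For the step at hand, 13.1 kcal/mol plus 1.5 kcal/mol gives 14.6 kcal/mol, the very value computed in the SMD model of acetonitrile, to the tenth; without the 1.5 kcal/mol of the rule the gap is 1.5 kcal/mol.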